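`[CH:7]#[N+:6][CH2-:8].C/[CH:9]=[CH:2]\OC(F)(F)F`

What happens, bond by bond, when these two molecules join into one ring, and where on the way does the hard part lie?

The bonds to make are C7-C2 and C8-C9, and both can be read off the drawn reaction, `[CH:7]#[N+:6][CH2-:8].C/[CH:9]=[CH:2]\OC(F)(F)F>>C[C@@H:9]1[CH2:8][N:6]=[CH:7][C@@H:2]1OC(F)(F)F`. No atom leaves either partner, C2-C9 drops to a single bond, and N6-C7 drops from a triple to a double bond. Look at each partner in turn. In `[CH:7]#[N+:6][CH2-:8]`, N6 carries the positive charge and stands between two carbons: C7, which bears one hydrogen and is joined to N6 by a triple bond, and C8, a methylene end with the negative charge. In `C/[CH:9]=[CH:2]\OC(F)(F)F`, C2 and C9 share the double bond; C9 bears a methyl group, and C2 bears the oxygen that carries the trifluoromethyl group. Each carbon on N6 takes up one alkene carbon: C7 joins C2, and C8 joins C9. The product `C[C@@H]1CN=C[C@@H]1OC(F)(F)F` holds a five-membered ring.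

The step drawn here, read from left to right, is a 1,3-dipolar cycloaddition of a nitrile ylide to an alkene.

Two things are open now: where the transition state lies on the path, and how much energy it costs to reach it. For what comes, unless something else is named, an energy here is an electronic energy at B3LYP-D3(BJ)/def2-SVP in the gas phase and a barrier is counted from the complex of the two partners. Likewise, bond orders are Wiberg bond orders in the IAO basis and charges are IAO charges.

Keep your eye on the atoms C7 and C2, and on C8 and C9, as we walk from the reactant end towards the product end. Where does the transition state lie? The transition state comes at 33% of the stretch of the path in which the bonds change. 33% into the stretch of the path in which the bonds change, the electronic energy at B3LYP-D3(BJ)/def2-SVP in the gas phase stands at 12.0 kcal/mol above the complex of the two partners; C7-C2 is 2.42 Å long (bond order 0.25), C8-C9 is 2.41 Å long (0.26).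

How high is the barrier? The calculation puts the climb at a 12.0 kcal/mol barrier above the complex of the two partners, in electronic energy at B3LYP-D3(BJ)/def2-SVP in the gas phase, and beside it stands a 13.7 kcal/mol barrier above the complex of the two partners, in electronic energy at ωB97M-V/def2-TZVP//B3LYP-D3(BJ)/def2-SVP in the gas phase.

How far have C7-C2 and C8-C9 come at the transition state? The two forming bonds have made 26% of their change in bond order at the transition state, on average: by that measure (under 40% early, over 60% late) it is early; where it lies on the way, in per cent of the stretch, is another measure. The path has a single stage.

Stay with C7-C2 and C8-C9 on the other side of the barrier. 75% into the stretch of the path in which the bonds change, the electronic energy at B3LYP-D3(BJ)/def2-SVP in the gas phase stands at 17.4 kcal/mol below the complex of the two partners; C7-C2 is 1.98 Å long (bond order 0.75), C8-C9 is 1.93 Å long (0.81). From the point at 75% of that stretch the energy has 44.9 kcal/mol yet to fall to the minimum at the product end of the path. The calculation gives the step a -62.3 kcal/mol reaction energy between the minima at the two ends of the path, in electronic energy at B3LYP-D3(BJ)/def2-SVP in the gas phase. On the same geometries the more reliable ωB97M-V/def2-TZVP gives this step a reaction energy of -70.2 kcal/mol.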